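`Cc1ccc([C:8]2=[CH:7][CH2:6][O:9][C:4](=O)[CH2:1]2)cc1>>Cc1ccc([C:8]([CH:7]=[CH2:6])=[CH2:1])cc1.O=[C:4]=[O:9]`

`O=[C:4]1[CH2:1][CH:8]=[CH:7][CH2:6][O:9]1>>O=[C:4]=[O:9].[CH2:1]=[CH:8][CH:7]=[CH2:6]`

One class holds both reactions shown: taken from left to right as drawn, either one is a retro-hetero-Diels-Alder loss of carbon dioxide from a 3,6-dihydro-2-pyranone to a diene.

The 4-methylphenyl member and the hydrogen member share one ring skeleton and one set of bond changes. On the left-hand side of each stands a single molecule, a six-membered ring with one ring oxygen, a carbonyl group and one carbon-carbon double bond. Its ring atoms in order are C1, C4, O9, C6, C7 and C8; the double bond lies between C8 and C7, and C4 bears the carbonyl oxygen. On the right-hand side of each stand two molecules: a diene with the chain C1, C8, C7, C6, and carbon dioxide, made up of C4, O9 and the carbonyl oxygen. C1-C4 breaks and C6-O9 breaks. C1-C8 rises to a double bond, C7-C6 rises to a double bond, and O9-C4 rises to a double bond. C8-C7 drops to a single bond. The one changed group stands on C8: a hydrogen atom in the hydrogen member, a 4-methylphenyl group in the 4-methylphenyl member. On the left-hand side C8 is a ring carbon of the double bond, next to C1, the carbon at which C1-C4 breaks. On the right-hand side the group stands on C8 as an inner carbon of the diene, an atom whose bonds C1-C8 and C8-C7 differ from those of the left-hand side.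

Right-hand side less left-hand side, taken between the separate, relaxed molecules of the two sides: that is either member's reaction energy; reaction energies are ranked with their signs, the more negative being the lower, and not ranked at 1.0 kcal/mol or less apart; the structures of reactants and products were optimised once, at B3LYP-D3(BJ)/def2-SVP, and both levels use them; the reaction energies compared are electronic ones, for the gas phase. At M06-2X/def2-TZVP the reaction energy of the 4-methylphenyl member is 3.4 kcal/mol and that of the hydrogen member 1.3 kcal/mol, so that the hydrogen member lies 2.1 kcal/mol lower. The reaction energies at ωB97M-V/def2-TZVP are 3.1 kcal/mol (the 4-methylphenyl member) and 1.0 kcal/mol (the hydrogen member), so that the hydrogen member lies 2.1 kcal/mol lower. The hydrogen member's reaction energy less the 4-methylphenyl member's equals the energy of an exchange on paper, in which the hydrogen member's reaction runs forwards and the 4-methylphenyl member's backwards. Putting ωB97M-V/def2-TZVP in place of M06-2X/def2-TZVP shifts the 4-methylphenyl member's reaction energy by -0.3 kcal/mol and the hydrogen member's by -0.3 kcal/mol; the difference is -2.1 kcal/mol both times: unchanged to the tenth. For this class the count runs over 387 pairs, which draw on 306 reactions: a reaction energy shifts by 0.3 kcal/mol in the median, a difference by 0.3 kcal/mol (sizes only); eight in ten differences change by 0.6 kcal/mol at most; ranking is possible at M06-2X/def2-TZVP for 272 pairs: at ωB97M-V/def2-TZVP the ranking comes out the same in 255, opposite in none, too close to call in 17; that count includes this pair. If the pair is a new one of this class, carry the difference at M06-2X/def2-TZVP over unchanged; eight times out of ten the difference at ωB97M-V/def2-TZVP lies within 0.6 kcal/mol of that; of the 272 ranked pairs the ranking survives in 255; single reaction energies are shifted no more than differences in this class: 0.3 kcal/mol against 0.3 kcal/mol in the median; agreement between the two settings is counted; the accuracy of either level is a separate matter. In this pair the difference is the same to the tenth at both settings, within the rule's 0.6 kcal/mol; at M06-2X/def2-TZVP as at ωB97M-V/def2-TZVP, the lower reaction energy belongs to the hydrogen member.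

How often such an estimate holds was counted on some computed cases of the class; for further cases it may hold less often.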